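The forecaster could see the two structures, the bonds that change, the level and the medium. It could see no number of the calculation: no energy, no length and no bond order.

The step as drawn is `CC(C)(C)[C:8]#[N+:9][N-:5]C.CO[CH:7]=[CH2:1]>>CO[C@@H:7]1[N:5](C)[N:9]=[C:8](C(C)(C)C)[CH2:1]1`. The step drawn here, read from left to right, is a 1,3-dipolar cycloaddition of a nitrile imine to an alkene. Partner A is `C[N-:5][N+:9]#[C:8]C(C)(C)C`, which bears N5, C8 and N9, and partner B is `[CH2:1]=[CH:7]OC`, which bears C1 and C7.

What does the drawing show? In partner A, N9 stands between C8 and N5 with a formal plus charge, and N5 carries a formal minus charge. C8 bears the tert-butyl group and N5 bears a methyl group. In partner B, C7 bears the methoxy group and C1 is the bare methylene end of the double bond. C8-C1 and N5-C7 are the new bonds, C1-C7 drops to a single bond, and C8-N9 drops from a triple to a double bond. The product ring holds five atoms: C7, N5, N9, C8 and C1.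

What would a reader of these structures expect for the two new bonds? The forecaster judged partner B an electron-rich alkene. It reasoned that the filled orbital of partner B should feed the empty orbital of partner A. It expected the largest lobes of these two orbitals on C8 and on C1. It concluded that C8-C1 should be the shorter forming bond at the transition state and that N5-C7 should still be long.

How far along should the transition state lie? The forecaster judged partner A a reactive, high-energy molecule and expected a strongly exothermic step. It reasoned that such a step should reach an early transition state with both forming bonds still long.

And the barrier? The forecaster reasoned that bringing two molecules together should cost translational and rotational entropy. It expected the free-energy barrier to carry that cost on top of the electronic one.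

Now the calculation. It locates a saddle point with a single imaginary frequency of 335i cm-1, and the path has a single stage. The reacting atoms there form a ring of five atoms.

How long is C8-C1? The optimised structures give C8-C1 measuring 1.52 Å at the product end of the path and C8-C1 measuring 2.31 Å at the transition state. The forecast of 2.15 Å for C8-C1 proved 0.16 Å too short.

The same question goes to N5-C7. For this bond the computed path has N5-C7 measuring 1.46 Å at the product end of the path and N5-C7 measuring 2.45 Å at the transition state. The forecast of 2.45 Å for N5-C7 proved exactly right, which counts as a hit.

Which motion does the imaginary mode carry? C8-C1 makes up 66% of the stretching of the two forming bonds in the imaginary mode, and N5-C7 makes up 34% of the stretching of the two forming bonds in the imaginary mode.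

The next question concerns bond orders, and by bond order is meant the Wiberg bond order in the IAO basis, by charge the IAO charge, at B3LYP-D3(BJ)/def2-SVP. How far have the bonds come at the saddle point? The forming bonds show C8-C1 with a bond order of 0.27 at the transition state and N5-C7 with a bond order of 0.19. Bonds already present in the partners show C8-N9 with a bond order of 2.07, C1-C7 with a bond order of 1.60 and N5-N9 with a bond order of 1.41. C8-C1 has covered 27% of the way to its product bond order, and N5-C7 has covered 20% of the way to its product bond order. On average the two forming bonds stand at 23% of their change in bond order. The blind forecast that the transition state would be early holds: the saddle point is early.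

What does the step cost, and what does it return? Unless something else is named, an energy here is a free energy (harmonic, 1 M) at ωB97M-V/def2-TZVP on geometries from B3LYP-D3(BJ)/def2-SVP in the gas phase and a barrier is counted from the separated molecules. The whole step comes with a reaction energy that comes to -53.0 kcal/mol between the separate, relaxed molecules of the two sides, in free energy (harmonic, 1 M) at ωB97M-V/def2-TZVP//B3LYP-D3(BJ)/def2-SVP in the gas phase. On the way there, the electronic distortion energy of partner A at B3LYP-D3(BJ)/def2-SVP in the gas phase, 11.9 kcal/mol, is larger than that of partner B, 3.2 kcal/mol. The other side of the ledger is an electronic interaction energy of -12.2 kcal/mol between the two distorted partners at the transition state at B3LYP-D3(BJ)/def2-SVP in the gas phase.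

How high is the climb? The first figure is a 2.8 kcal/mol barrier above the separated molecules, in electronic energy at B3LYP-D3(BJ)/def2-SVP in the gas phase. The calculation then arrives at an 18.5 kcal/mol barrier above the separated molecules, in free energy (harmonic, 1 M) at ωB97M-V/def2-TZVP//B3LYP-D3(BJ)/def2-SVP in the gas phase. The blind forecast of 19.0 kcal/mol for the barrier in free energy (harmonic, 1 M) above the separated molecules at ωB97M-V/def2-TZVP//B3LYP-D3(BJ)/def2-SVP in the gas phase proved 0.5 kcal/mol too high, which counts as a hit.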